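`C[C@:2]1([CH:1]=O)[CH:4]=[CH:6][CH:9]=[C:3]1c1ccccc1Cl`

Notes to self on this step. As drawn, C2 is the one saturated ring carbon. It carries a methyl group and the formyl carbon C1. One ring neighbour, C3, carries the chlorophenyl group. The other neighbour, C4, carries a hydrogen, and C6 and C9 complete the ring between C4 and C3. The ring double bonds on the left are C4-C6 and C9-C3.

The reaction as drawn: `C[C@:2]1([CH:1]=O)[CH:4]=[CH:6][CH:9]=[C:3]1c1ccccc1Cl>>C[C:2]1=[C:3](c2ccccc2Cl)[CH:9]=[CH:6][C@@H:4]1[CH:1]=O`

As drawn, from left to right, this step is a [1,5]-sigmatropic shift of an acyl group around a cyclopentadiene ring.

Reading the two sides, C1-C4 forms and C1-C2 breaks, while C2-C3 and C6-C9 rise to double bonds and C4-C6 and C9-C3 drop to single bonds. On the right, C2 keeps its methyl group, C4 holds the formyl group beside its hydrogen, and the chlorophenyl group stays on C3.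

The forecaster reasoned that the empty orbital of the carbonyl carbon could overlap with C2 and C4 at once. It pictured C1 bridging the two ring carbons in one motion, so the two bond changes should run together. The forecaster mistakenly reasoned that the chlorophenyl group would gain conjugation with the ring diene, though the two are already conjugated in the reactant, and it judged the step clearly downhill. The forecaster expected an early transition state from that. The forecaster thought acyl groups should migrate easily on such a ring, and it expected one smooth stage through a single transition state. It expected the methyl group on C2 and the aryl conjugation to ease the barrier as well.

Now the calculation. The level is B3LYP-D3(BJ)/def2-SVP in the gas phase and the energies are given in electronic energy, unless something else is named; a barrier is counted from the minimum at the reactant end of the path. The bond orders are of Wiberg's kind, in the IAO basis.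

Where does the transition state lie? The transition state lies at 37% of the stretch of the path in which the bonds change. Look at C1 there, between C2 and C4: at 37% of the stretch of the path in which the bonds change the electronic energy at B3LYP-D3(BJ)/def2-SVP in the gas phase is 12.3 kcal/mol above the minimum at the reactant end of the path, with C1-C4 at 1.86 Å (bond order 0.45), C1-C2 at 1.87 Å (0.44). The blind forecast that the transition state would be early does not hold: judged by how far the bond changes have come, the transition state is central.

The climb comes out as a 12.3 kcal/mol barrier in electronic energy above the minimum at the reactant end of the path at B3LYP-D3(BJ)/def2-SVP in the gas phase. Beside it stands a 12.3 kcal/mol barrier in electronic energy above the minimum at the reactant end of the path at ωB97M-V/def2-TZVP//B3LYP-D3(BJ)/def2-SVP in the gas phase. The blind forecast of 19.0 kcal/mol for the barrier in electronic energy above the minimum at the reactant end of the path at B3LYP-D3(BJ)/def2-SVP in the gas phase came out 6.7 kcal/mol too high.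

What about the sequence of C1-C4 and C1-C2? C1-C4 is half changed at 39% of the stretch of the path in which the bonds change, and C1-C2 is half changed at 36% of that stretch. Concerning that sequence, the blind forecast that the two bonds would change together along the path is left without a verdict here. Shape of the path next: the forecast that the path would run in one stage holds: the path runs in one stage.

Then C1-C4 and C1-C2 once more: at 98% of the stretch of the path in which the bonds change the electronic energy at B3LYP-D3(BJ)/def2-SVP in the gas phase is 0.6 kcal/mol above the minimum at the reactant end of the path, with C1-C4 at 1.57 Å (bond order 0.88), C1-C2 at 2.26 Å (0.08). At 98% of that stretch the path is not yet at its end: the energy there lies 2.2 kcal/mol above the minimum at the product end of the path. For the whole step the calculation finds a reaction energy in electronic energy between the minima at the two ends of the path at B3LYP-D3(BJ)/def2-SVP in the gas phase that comes to -1.6 kcal/mol.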